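`CN(C)C(=O)[C:2]1=[CH:8]CCC[C@H:4]1[N:5]=[N+:7]=[N-:9]`

The bond to be made is N9-C8 and the bond to be broken is N5-C4, in the reaction `CN(C)C(=O)[C:2]1=[CH:8]CCC[C@H:4]1[N:5]=[N+:7]=[N-:9]>>CN(C)C(=O)[C:2]1=[CH:4]CCC[C@@H:8]1[N:9]=[N+:7]=[N-:5]`. The step drawn here, read from left to right, is a [3,3]-sigmatropic shift of an allylic azide (Winstein rearrangement). The two sides of this step are mirror images of one molecule, which a drawing without stereo marks does not show: the step is degenerate. The reactant is a six-membered carbocycle in which C2 and C8 are joined by a double bond and three methylene groups link C8 to C4. The carbons C4, C2 and C8 make up the allylic unit, and its central carbon C2 carries the dimethylamide group through the carbonyl carbon. C4 bears one hydrogen and the azide chain, which is attached through N5, has N7 at its centre and ends in N9. N7 carries the formal positive charge and N9 the formal negative charge. In the product, C2-C8 drops to a single bond and C4-C2 rises to a double bond. C8 now bears one hydrogen and the azide chain, attached through N9, and it stands between C2 and a methylene group. N5 is the end of the chain in the product and carries the formal negative charge. C4 is a ring carbon with one hydrogen and no bond to nitrogen. Each barrier stands above the reactant at its lowest located minimum; nothing was optimised in a solvent model: the gas-phase geometries are kept, and the energy in such a model is computed on them as they are; all barriers rest on electronic energies from B3LYP-D3(BJ)/def2-SVP. The barrier of this step is 26.3 kcal/mol in the gas phase, 24.7 kcal/mol in a conductor-like polarizable continuum model of acetonitrile, a shift of -1.6 kcal/mol with the change of medium. Taking the 140 counted steps of the class together, the shifts centre on a median of -1.7 kcal/mol, with eight of ten inside -2.6 kcal/mol to -0.7 kcal/mol; this step is not one of the counted; it lies within that span; this step carries the note above, and most steps with such a note were left out of such counts. For a further step that belongs to this class, its barrier in the gas phase less 1.7 kcal/mol stands for the one in the conductor-like model of acetonitrile, plus or minus 1.0 kcal/mol, the farthest that the span runs from its median; the margin tells how well the one medium's barrier can stand in for the other's, nothing on the continuum model's accuracy; more than half of the median shift is margin here (1.0 kcal/mol of 1.7 kcal/mol): the direction carries to a further step, the size much less so. With this step's own numbers the rule reads 26.3 kcal/mol less 1.7 kcal/mol, or 24.6 kcal/mol; the calculation in the conductor-like model of acetonitrile gives 24.7 kcal/mol, and that leaves 0.1 kcal/mol, inside the margin; without the 1.7 kcal/mol of the rule the gap is 1.6 kcal/mol.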